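Trust the drawing and nothing else. At the reactant end of the path stands a single molecule, and each of its bonds is still the bond that the structure shows. The step as drawn is `C[S@@:3](=[O:9])[S:4][CH2:8]c1c(F)c(F)c(F)c(F)c1F>>C[S:3][OH:9].Fc1c(F)c(F)c([CH:8]=[S:4])c(F)c1F`. As drawn, from left to right, this step is a syn elimination of a thiosulfinate over five centres, giving a thiocarbonyl compound and a sulfenic acid.

Check the labels one at a time. S3 carries a methyl group and O9, and S3 is bonded to S4. S4 is bonded to C8. C8 carries H8 and a benzene ring with five fluorine atoms. On the right of the arrow, the former H8 is bonded to O9, and S3 and S4 have parted. Two bonds break on the way across: H8-C8 and S4-S3. One bond forms: H8-O9. C8-S4 rises to a double bond, and S3-O9 drops to a single bond. The atoms H8, C8, S4, S3 and O9 are the five that make up the ring at the transition state.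

Does the drawing say how high this crossing lies, or how the bonds are timed? It is silent on both, so the calculation has to be asked, and its terms need stating. On terms, then: unless something else is named, an energy here is an electronic energy at B3LYP-D3(BJ)/def2-SVP in the gas phase, and a barrier is counted from the minimum at the reactant end of the path. Bond orders are Wiberg bond orders in the IAO basis.

Take H8 with its two neighbours, C8 and O9, and then S4-S3: what lengths and bond orders does the calculation find for them? 4% into the stretch of the path in which the bonds change, the electronic energy at B3LYP-D3(BJ)/def2-SVP in the gas phase stands at 5.8 kcal/mol above the minimum at the reactant end of the path; H8-O9 is 1.80 Å long (bond order 0.09), H8-C8 is 1.12 Å long (0.83), S4-S3 is 2.36 Å long (0.67).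

Now to the saddle point, where H8 passes from C8 to O9. How high does it stand? The calculation puts the climb at a barrier of 15.2 kcal/mol in electronic energy above the minimum at the reactant end of the path at B3LYP-D3(BJ)/def2-SVP in the gas phase. Beside it stands a barrier of 25.5 kcal/mol in electronic energy above the minimum at the reactant end of the path at ωB97M-V/def2-TZVP//B3LYP-D3(BJ)/def2-SVP in the gas phase.

Where on the path does that saddle point lie? The transition state comes at 45% of the stretch of the path in which the bonds change. How far have the bond changes come there? Judged by how far the bond changes have come at the transition state, 51% on average (under 40% early, over 60% late), the transition state is central; the per cent of the stretch says where it lies on the way, which is another measure.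

A sceptic asks next about H8 itself: do H8-C8 and H8-O9 change together, or one after the other? Along the path H8-C8 and H8-O9 change together. And at what stage of the stretch does S4-S3 reach the middle of its change? S4-S3 is half changed at 48% of the stretch of the path in which the bonds change. The path runs in one stage.

Past the saddle point, look again at H8 and at S4-S3. What lengths and bond orders stand there now? 99% into the stretch of the path in which the bonds change, the electronic energy at B3LYP-D3(BJ)/def2-SVP in the gas phase stands at 8.2 kcal/mol above the minimum at the reactant end of the path; H8-O9 is 0.99 Å long (bond order 0.79), H8-C8 is 1.96 Å long (0.08), S4-S3 is 2.80 Å long (0.21). For the step as a whole, the calculation returns a reaction energy of 6.7 kcal/mol in electronic energy between the minima at the two ends of the path at B3LYP-D3(BJ)/def2-SVP in the gas phase. Oxidised sulfur needs a larger basis than def2-SVP. B3LYP-D3(BJ)/def2-SVP puts this step's reaction energy too low: on the same geometries ωB97M-V/def2-TZVP gives +18.5 kcal/mol.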